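In the vinyl member, drawn as `C=C/[CH:5]=[N+:7](/C)[CH2-:8].c1ccc([C:9]#[CH:3])nc1>>C=C[C@@H:5]1[N:7](C)[CH2:8][C:9](c2ccccn2)=[CH:3]1`, C5 carries a vinyl group, C8 is a methylene end, and N7 between them carries a methyl group. On the alkyne, C3 carries a hydrogen and C9 the pyridine ring. The hydrogen member, `C[N+:7](=[CH2:5])[CH2-:8].c1ccc([C:9]#[CH:3])nc1>>C[N:7]1[CH2:5][CH:3]=[C:9](c2ccccn2)[CH2:8]1`, has a hydrogen on C5 in place of the vinyl group, and nothing else differs. The varied group sits on an atom that gains a bond: C5-C3 forms, C8-C9 forms, and a ring of five atoms closes.

From the structures one would expect the vinyl group to carry the delocalization of the three-atom unit into the alkene and to lower the energy of the reactant. The forecaster reasoned that this conjugation would be lost on the way to the transition state, since C5 would end as a saturated centre. The conjugated partner should also have a reduced orbital coefficient at C5 and should be a less active donor toward the pyridyl alkyne. The forecaster concluded that the hydrogen member would have the lower barrier; it reasoned that the gap would stay moderate because the vinyl group would be a modest perturbation.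

Read every energy as electronic energy at ωB97M-V/def2-TZVP on geometries from B3LYP-D3(BJ)/def2-SVP in the gas phase unless the sentence names something else, and every barrier as measured from the separated molecules. On the order of the two members, the blind forecast that the hydrogen member would have the lower barrier holds: the barrier in electronic energy above the separated molecules at ωB97M-V/def2-TZVP//B3LYP-D3(BJ)/def2-SVP in the gas phase for the vinyl member, -1.1 kcal/mol, is higher than that for the hydrogen member, -2.4 kcal/mol. The blind forecast of 3.0 kcal/mol for the gap by which the hydrogen member would lie below the other, both barriers taken in electronic energy above the separated molecules at ωB97M-V/def2-TZVP//B3LYP-D3(BJ)/def2-SVP in the gas phase, came out 1.7 kcal/mol too large, which counts as a hit. In the calculation, the barrier in electronic energy above the separated molecules at ωB97M-V/def2-TZVP//B3LYP-D3(BJ)/def2-SVP in the gas phase of the vinyl member lies 1.3 kcal/mol above that of the hydrogen member.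

The transition states come next. The bond orders are of Wiberg's kind, in the IAO basis, at B3LYP-D3(BJ)/def2-SVP. The question is how far each new bond has come. The vinyl group stands on C5. The bond to ask about next is C5-C3. For this bond, C5-C3 at the transition state of the hydrogen member, 2.43 Å, is longer than that bond at the transition state of the vinyl member, 2.34 Å, and the share of its change in bond order that C5-C3 has made at the transition state of the hydrogen member, 18%, is smaller than that at the transition state of the vinyl member, 24%. The other new bond, C8-C9, joins the methylene end to the alkyne carbon that carries the pyridine ring. Here C8-C9 at the transition state of the hydrogen member, 2.69 Å, is longer than that bond at the transition state of the vinyl member, 2.48 Å, and the share of its change in bond order that C8-C9 has made at the transition state of the hydrogen member, 10%, is smaller than that at the transition state of the vinyl member, 18%. Inside each member, C8-C9 at the transition state of the hydrogen member, 2.69 Å, is longer than C5-C3, 2.43 Å, and C8-C9 at the transition state of the vinyl member, 2.48 Å, is longer than C5-C3, 2.34 Å. On the position along the path, the transition state is early in both members.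

Where the step ends, the reaction energy in electronic energy between the separate, relaxed molecules of the two sides at ωB97M-V/def2-TZVP//B3LYP-D3(BJ)/def2-SVP in the gas phase for the hydrogen member, -90.7 kcal/mol, is lower than that for the vinyl member, -85.7 kcal/mol. For comparison, the barrier in electronic energy above the separated molecules at B3LYP-D3(BJ)/def2-SVP in the gas phase for the hydrogen member, -6.7 kcal/mol, is lower than that for the vinyl member, -3.4 kcal/mol.

Which distance at the transition state goes with the lower barrier in this pair?

In this pair the lower barrier in electronic energy above the separated molecules at ωB97M-V/def2-TZVP//B3LYP-D3(BJ)/def2-SVP in the gas phase goes with the longer C8-C9 distance at the transition state.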